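In `C[CH:2]=[N+:1]=[N-:3].C/[CH:9]=[N:6]/c1ccc(F)cc1>>C[C@H:2]1[N:1]=[N:3][N:6](c2ccc(F)cc2)[C@@H:9]1C`, a methyl group and one hydrogen sit on C2, a methyl group and one hydrogen sit on C9, and N6, next to C9, carries a phenyl ring with fluorine para to the nitrogen.

The step drawn here, read from left to right, is a 1,3-dipolar cycloaddition of a diazo compound to an imine.

What are the two molecules on the left? The first is the diazo compound, a chain of C2, N1 and N3 with double bonds C2-N1 and N1-N3; as drawn, N1 bears a positive formal charge and N3 a negative one. The second is the imine, with a double bond C9-N6; its methyl group and its aryl group are drawn trans across that bond.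

What stands on the right? One molecule, with a ring of five atoms: C2, N1, N3, N6 and C9. It bears no formal charges, and N1 and N3 are joined by a double bond. C2 and C9 are now stereocentres, each with a drawn configuration.

Which bonds are new? C2-C9 forms, and N3-N6 forms.

Which bonds are gone? No connection between two atoms is lost as drawn. C2-N1 drops to a single bond, and C9-N6 drops to a single bond.

The two levels differ in how the energy is computed, not in the structures: the geometries are those of B3LYP-D3(BJ)/def2-SVP; by reaction energy is meant the difference between the separate, relaxed molecules of the two sides; all energies are electronic energies in the gas phase.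

The reaction energy of this step is -28.6 kcal/mol at B3LYP-D3(BJ)/def2-SVP, -22.4 kcal/mol at B3LYP-D3(BJ)/def2-TZVP; the shift is +6.2 kcal/mol.

Over 68 counted steps of this class, the shift has its median at +6.8 kcal/mol; +5.6 kcal/mol to +8.4 kcal/mol holds eight of ten; this step, one of those counted, lies inside that span.

On a further step of the class, the estimate of the reaction energy at B3LYP-D3(BJ)/def2-TZVP is the value at B3LYP-D3(BJ)/def2-SVP plus 6.8 kcal/mol, usually to within 1.6 kcal/mol, that span's farthest reach from its median; that margin is on the change of level alone.

For this step the rule yields -28.6 kcal/mol plus 6.8 kcal/mol, that is -21.8 kcal/mol, where B3LYP-D3(BJ)/def2-TZVP gives -22.4 kcal/mol; the two values lie 0.6 kcal/mol apart, inside the margin.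

How often such an estimate holds was counted on some computed cases of the class; for further cases it may hold less often.

B3LYP-D3(BJ)/def2-TZVP puts this step's reaction energy too high: on the same geometries ωB97M-V/def2-TZVP gives -30.5 kcal/mol.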